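`C[S@@:9](=[O:6])[CH2:1][CH2:7]C=O>>C[S:9][OH:6].O=C[CH:7]=[CH2:1]`

`C[S@@:9](=[O:6])[CH2:1][CH2:7]c1ccc(C#N)cc1>>C[S:9][OH:6].N#Cc1ccc([CH:7]=[CH2:1])cc1`

As drawn, from left to right, either reaction is a sulfoxide syn elimination.

The single change between the two structures is the group on C7: the formyl member carries a formyl group there, and the 4-cyanophenyl member carries a benzene ring with a cyano group at the ring position para to C7. Each reactant is a sulfoxide. Its sulfur, S9, bears a methyl group, the oxygen O6 and the methylene carbon C1. C1 is bonded to C7, which holds the hydrogen H7 and the varied group. The reactant of the formyl member is thus an aldehyde, and that of the 4-cyanophenyl member an aryl nitrile. The bond changes are the same in both reactions: H7-O6 forms, while H7-C7 and C1-S9 break. C7-C1 rises to a double bond, and S9-O6 drops to a single bond. The varied group therefore stands directly on C7, an atom that loses its bond to H7. Methanesulfenic acid, in which S9 retains its methyl group and O6 carries the former H7, is a product of both reactions. The other product is an alkene with a terminal methylene at C1: acrolein from the formyl member and the cyano-substituted styrene from the 4-cyanophenyl member.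

Two barriers that lie 1.0 kcal/mol or less apart count as too close to call; the two barriers have one kind of zero: the reactant at its lowest located minimum; the barriers are told in electronic energy, in the gas phase; the geometries come from B3LYP-D3(BJ)/def2-SVP for both levels.

The barriers at M06-2X/def2-TZVP are 20.4 kcal/mol for the formyl member and 31.2 kcal/mol for the 4-cyanophenyl member; the formyl member's is the lower by 10.8 kcal/mol.

The formyl member comes to a barrier of 22.2 kcal/mol at ωB97M-V/def2-TZVP, the 4-cyanophenyl member to one of 33.1 kcal/mol; between the two lies a gap of 10.9 kcal/mol, the formyl member being the lower.

Going from M06-2X/def2-TZVP to ωB97M-V/def2-TZVP, the barrier of the formyl member moves by +1.8 kcal/mol, that of the 4-cyanophenyl member by +1.9 kcal/mol; the gap between the two, counted as the 4-cyanophenyl member's barrier less the formyl member's, changes from +10.8 kcal/mol to +10.9 kcal/mol, by 0.1 kcal/mol.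

Among 72 counted pairs that 66 reactions of the class form, barriers move by 1.7 kcal/mol in the median, gaps by 0.1 kcal/mol, each taken without its sign; in eight of ten pairs the gap moves by 0.4 kcal/mol at most; where the gap is called at M06-2X/def2-TZVP, in 55 pairs, the order holds at ωB97M-V/def2-TZVP in 55, turns in none and is too close to call in none; the count holds this pair too.

For a further pair of this class, the gap at M06-2X/def2-TZVP stands for the gap at ωB97M-V/def2-TZVP, give or take 0.4 kcal/mol in eight cases of ten; a single barrier is another matter: its median move, 1.7 kcal/mol, is at least twice the gap's, 0.1 kcal/mol; these numbers are on the change of level alone, not on how true either level is.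

The gap of this pair moves by 0.1 kcal/mol, which lies within the 0.4 kcal/mol of eight in ten; the order of the two holds, with the formyl member the lower at M06-2X/def2-TZVP as at ωB97M-V/def2-TZVP.

How often such an estimate holds was counted on some computed cases of the class; for further cases it may hold less often.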